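When the bicycle `N#C[C:9]1=[C:7](C2CCC2)[C@H:8]2[CH:6]=[CH:2][C@@H:4]1O2` breaks apart, which of its two unsaturated bridges does it give up? Read the structure from its bridgeheads. C8 and C4 share the ring oxygen and are also linked by two carbon bridges. One bridge is the C7-C9 double bond, with the cyclobutyl group on C7 and the cyano group on C9. The other is the C2-C6 double bond, which carries hydrogen alone. C8 is bonded to C7 and C6, and C4 to C9 and C2; these are the bonds at stake. Removing either bridge leaves the oxygen in a five-membered ring, a furan.

The loss of the bare bridge is drawn as `N#C[C:9]1=[C:7](C2CCC2)[C@@H:8]2O[C@H:4]1[CH:2]=[CH:6]2>>N#C[c:9]1[c:7](C2CCC2)[cH:8]o[cH:4]1.[CH:6]#[CH:2]`. C8-C6 and C4-C2 break in it. C8-C7 and C4-C9 gain double-bond character, C7-C9 drops to a single bond, and C2-C6 rises to a triple bond. The furan left behind keeps the cyclobutyl group and the cyano group, and acetylene departs. The loss of the substituted bridge is drawn as `N#C[C:9]1=[C:7](C2CCC2)[C@@H:8]2O[C@H:4]1[CH:2]=[CH:6]2>>N#C[C:9]#[C:7]C1CCC1.o1[cH:8][cH:6][cH:2][cH:4]1`. Here C8-C7 and C4-C9 break. C8-C6 and C2-C4 gain double-bond character, C2-C6 drops to a single bond, and C7-C9 rises to a triple bond. The products are the unsubstituted furan and an alkyne that holds the cyclobutyl group at one end and the cyano group at the other.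

How far have the breaking bonds come at each transition state? How high does each barrier stand above the shared reactant, and what sets the two transition states apart?

By bond order is meant the Wiberg bond order in the IAO basis, by charge the IAO charge, at B3LYP-D3(BJ)/def2-SVP. The bonds to the bare bridge come first. C8-C6 stands at 63% of its change in bond order at the transition state of the loss of less substituted bridge path, and C4-C2 stands at 57% of its change in bond order. The bonds to the substituted bridge are next in view. C8-C7 stands at 50% of its change in bond order at the transition state of the loss of more substituted bridge path, and C4-C9 stands at 68% of its change in bond order.

Energies enter at this point. The level here is ωB97M-V/def2-TZVP//B3LYP-D3(BJ)/def2-SVP in the gas phase and the kind of energy electronic energy, save where another is named; a barrier is measured from the reactant at its lowest located minimum. How high does each saddle point stand above the shared reactant? Going from the loss of more substituted bridge path to the loss of less substituted bridge path raises the barrier in electronic energy above the reactant at its lowest located minimum at ωB97M-V/def2-TZVP//B3LYP-D3(BJ)/def2-SVP in the gas phase by 3.9 kcal/mol, from 39.1 kcal/mol to 43.0 kcal/mol. The loss of more substituted bridge path is favoured over the loss of less substituted bridge path, of the paths computed. What of the two sides of the reaction, once the molecules have separated? The reaction energy in electronic energy between the separate, relaxed molecules of the two sides at ωB97M-V/def2-TZVP//B3LYP-D3(BJ)/def2-SVP in the gas phase on the loss of more substituted bridge path, 16.3 kcal/mol, is lower than that on the loss of less substituted bridge path, 18.2 kcal/mol.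

Now the transition states themselves. Where does each lie along its path? The transition state of the loss of less substituted bridge path is late, and the transition state of the loss of more substituted bridge path is central. Which breaking bond has come further in the departure of the substituted bridge? At the transition state of the loss of more substituted bridge path, C4-C9 is further along than C8-C7. Charge comes next, starting from the bridgeheads, the atoms common to both paths. The two paths are about the same in the charge on C8 and the charge on C4, all at the transition state. The departing carbons are different atoms on each path. The bare bridge shows C2 with a charge of -0.21 e at the transition state of the loss of less substituted bridge path and C6 with a charge of -0.21 e. The substituted bridge shows C9 with a charge of -0.14 e at the transition state of the loss of more substituted bridge path and C7 with a charge of 0.01 e. For the same two saddle points, the barrier in electronic energy above the reactant at its lowest located minimum at B3LYP-D3(BJ)/def2-SVP in the gas phase on the loss of more substituted bridge path, 31.5 kcal/mol, is lower than that on the loss of less substituted bridge path, 38.3 kcal/mol.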